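Which bonds have to change in `[H]/N=[C:2](\N=C)[C:7](=[O:1])[CH:4](C)C>>[O+:1]#[C-:7].[H]/N=[C:2](\N=C)[CH:4](C)C`, and how high is the barrier of that step?

C4-C2 has to form, C4-C7 and C7-C2 have to break, and C7-O1 rises to a triple bond. The class of this step gathers steps that start from one molecule, drawn from two public data sets and recomputed at one level, in each of which, as here, a carbon-carbon bond forms, two carbon-carbon bonds break and a carbon-oxygen double bond becomes a triple bond. The sorting looks at the changing bonds and at which of them share an atom, at nothing beyond in the molecule; the members hold up to 10 non-hydrogen atoms.

The reactant, `[H]/N=[C:2](\N=C)[C:7](=[O:1])[CH:4](C)C`, is an open-chain ketone: C7 carries O1 as its carbonyl oxygen and stands between two carbons, C2 and C4. C2 is an imine carbon. It has a double bond to a nitrogen bearing one hydrogen, and a single bond to a second nitrogen, which carries a double bond to a methylene carbon. C4 is the methine carbon of an isopropyl group: it bears one hydrogen and two methyl groups. At the saddle point, three of the four labelled atoms form a ring, and the other labelled atom lies outside it.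

The step gives two molecules. One is carbon monoxide, `[C-:7]#[O+:1]`, in which C7 bears a formal negative charge and O1 a formal positive charge. The other is `[H]/N=[C:2](\N=C)[CH:4](C)C`, whose new bond is C4-C2: the imine carbon C2 now bears the isopropyl group in place of the carbonyl carbon.

The two barriers told here count from the minimum at the reactant end of the path; in this class one molecule passes through the saddle point; all at B3LYP-D3(BJ)/def2-SVP, geometries and harmonic frequencies too, as an ideal gas at 298.15 K and 1 atm. A free energy of activation holds more than the electronic barrier: the changes in zero-point energy and thermal enthalpy, and the entropy change times minus the temperature. -3.8 kcal/mol: that is the correction of this step, whose barrier is 80.1 kcal/mol in electronic energy and 76.3 kcal/mol in free energy. The entropy term alone comes to -0.2 kcal/mol: a single molecule keeps its translation and nearly all its rotation on the way to the saddle point. 36 of this class's steps give a median correction of -3.1 kcal/mol; their middle four fifths span -4.4 kcal/mol to -2.2 kcal/mol; the step told here lies inside that range. A margin of 1.3 kcal/mol around the electronic barrier less 3.1 kcal/mol took in at least four in five of these steps: keep it for a further step. For this step the median correction gives 77.0 kcal/mol, the computed barrier 76.3 kcal/mol: a gap of 0.7 kcal/mol, inside the margin.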